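`O=[C:7]1[CH2:4][C@:1](c2ccccc2)(c2ccccc2Cl)[O:6]1>>O=[C:7]=[O:6].Clc1ccccc1[C:1](c1ccccc1)=[CH2:4]`

`O=[C:7]1[CH2:4][C@:1](c2ccccc2)(c2ccccc2F)[O:6]1>>O=[C:7]=[O:6].Fc1ccccc1[C:1](c1ccccc1)=[CH2:4]`

As drawn, from left to right, either reaction is a loss of carbon dioxide from a beta-lactone ([2+2] cycloreversion to an alkene).

The single change is one halogen: the 2-chlorophenyl member has chlorine where the 2-fluorophenyl member has fluorine, and every other atom in the two drawings is the same. Each starting molecule is a ring of four atoms, three carbons and one oxygen, with a carbonyl oxygen on one of those carbons. Going round the ring, C1 is bonded to C4, C4 to C7, C7 to O6, and O6 back to C1. C4 is a plain methylene and C7 is the carbonyl carbon. C1 has no hydrogen and carries two aryl groups, a phenyl and the halogenated ring.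

Two ring bonds break in both members: C4-C7 breaks and C1-O6 breaks. No bond forms between atoms that were apart. Of the two ring bonds that remain, C4-C1 rises to a double bond and O6-C7 rises to a double bond.

The halogenated ring is bonded directly to C1, an atom that loses a bond. The halogen itself stands further off, on the ring position beside the attachment point, with two carbons between it and C1.

The products are carbon dioxide, built from C7, O6 and the carbonyl oxygen in both members, and an alkene with C4 as its methylene end and C1 bearing the two aryl groups: `C=C(c1ccccc1)c1ccccc1Cl` for the 2-chlorophenyl member, `C=C(c1ccccc1)c1ccccc1F` for the 2-fluorophenyl member.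

The geometries come from B3LYP-D3(BJ)/def2-SVP for both kinds of energy, the harmonic frequencies from the same level; the numbers compared are barriers at B3LYP-D3(BJ)/def2-SVP in the gas phase; gaps of 1.0 kcal/mol or less are left uncalled; either member's barrier starts from the reactant at its lowest located minimum; for the free energies every molecule counts as an ideal gas at 1 atm and 298.15 K.

The 2-chlorophenyl member comes to a barrier of 30.9 kcal/mol in electronic energy, the 2-fluorophenyl member to one of 29.7 kcal/mol, a gap of 1.2 kcal/mol with the 2-fluorophenyl member as the lower.

In free energy the calculation gives 28.2 kcal/mol for the 2-chlorophenyl member and 27.2 kcal/mol for the 2-fluorophenyl member; the gap, 1.0 kcal/mol, is too close to call.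

The 2-chlorophenyl member's barrier moves by -2.7 kcal/mol from electronic energy to free energy, the 2-fluorophenyl member's by -2.5 kcal/mol; with its sign, as the 2-fluorophenyl member's barrier less the 2-chlorophenyl member's, the gap reads -1.2 kcal/mol and then -1.0 kcal/mol: a move of 0.2 kcal/mol.

Across 196 counted pairs of 106 reactions in this class, a single barrier moves by a median of 3.1 kcal/mol, the gap of a pair by a median of 0.3 kcal/mol, signs left aside; eight of ten gaps stay within 0.7 kcal/mol; counted over the 151 pairs whose gap is called in electronic energy: the same order in free energy in 142, the other order in none, too close to call in 9; the count takes in this pair too.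

For a further pair of this class, the estimate of the gap in free energy is the gap in electronic energy, to within 0.7 kcal/mol in eight cases of ten; a single barrier is another matter: its median move, 3.1 kcal/mol, is at least twice the gap's, 0.3 kcal/mol; the 0.7 kcal/mol comes from the spread of the gaps' moves and says nothing of the error of the harmonic treatment.

For this pair the gap's move is 0.2 kcal/mol: within the 0.7 kcal/mol that covers eight cases of ten; and the order that is called in electronic energy cannot be called in free energy.

How often such an estimate holds was counted on some computed cases of the class; for further cases it may hold less often.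

With the geometries unchanged, a better level, ωB97M-V/def2-TZVP, gives electronic barriers of 38.3 kcal/mol for the 2-chlorophenyl member and 36.8 kcal/mol for the 2-fluorophenyl member.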